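`CC(C)(C)[C@@H:5]([CH2:7][N+](=O)[O-])[O:3][CH:9]=[O:6]`

In the reactant, C5 carries a tert-butyl group and the ester oxygen O3, and the neighbouring C7 carries a nitro group and the hydrogen H7. O3 is joined to the formyl carbon C9, whose carbonyl oxygen is O6. The reaction as drawn is `CC(C)(C)[C@@H:5]([CH2:7][N+](=O)[O-])[O:3][CH:9]=[O:6]>>CC(C)(C)/[CH:5]=[CH:7]\[N+](=O)[O-].[O:3]=[CH:9][OH:6]`. The step drawn here, read from left to right, is an ester pyrolysis (syn elimination of an acid from a carboxylic or carbonic ester). The bond H7-O6 forms, and the bonds H7-C7 and C5-O3 break. C7-C5 rises to a double bond, O3-C9 rises to a double bond, and C9-O6 drops to a single bond. The reacting atoms form a ring of six atoms at the transition state.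

The forecaster reasoned that the nitro group on C7 should acidify H7 and accept developing negative charge. It expected the resulting polarization to bring the barrier below that of a plain alkyl formate. The tert-butyl group on C5 was thought to offer little help to positive character at that carbon. The forecaster judged the bond changes to be uphill on electronic terms. Conjugation of the new double bond with the nitro group should recover some energy. The tert-butyl and nitro groups on the same side of that double bond should cost energy. The forecaster concluded that the reaction should be clearly endothermic.

The setting, unless another is named: electronic energy, ωB97M-V/def2-TZVP//B3LYP-D3(BJ)/def2-SVP, the gas phase, with a barrier measured from the reactant at its lowest located minimum. The climb to the saddle point comes out as a 49.0 kcal/mol barrier above the reactant at its lowest located minimum, in electronic energy at ωB97M-V/def2-TZVP//B3LYP-D3(BJ)/def2-SVP in the gas phase. The blind forecast of 37.0 kcal/mol for the barrier in electronic energy above the reactant at its lowest located minimum at ωB97M-V/def2-TZVP//B3LYP-D3(BJ)/def2-SVP in the gas phase turned out 12.0 kcal/mol too low.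

Zero-point energy is the first term to enter, and the calculation gives a 44.7 kcal/mol barrier above the reactant at its lowest located minimum, in electronic energy with zero-point energy at ωB97M-V/def2-TZVP//B3LYP-D3(BJ)/def2-SVP in the gas phase. At B3LYP-D3(BJ)/def2-SVP in the gas phase, electronic energy with zero-point energy in place of electronic energy lowers the barrier, counted from the reactant at its lowest located minimum, by 4.3 kcal/mol. Enthalpy comes next, with a 44.7 kcal/mol barrier above the reactant at its lowest located minimum, in enthalpy at ωB97M-V/def2-TZVP//B3LYP-D3(BJ)/def2-SVP in the gas phase. Free energy then stands at a 44.9 kcal/mol barrier above the reactant at its lowest located minimum, in free energy (harmonic, 1 atm) at ωB97M-V/def2-TZVP//B3LYP-D3(BJ)/def2-SVP in the gas phase. The treatment of low modes yields a 44.7 kcal/mol barrier above the reactant at its lowest located minimum, in free energy (low modes after Grimme, 1 atm) at ωB97M-V/def2-TZVP//B3LYP-D3(BJ)/def2-SVP in the gas phase. The standard state of a free energy for a dissolved species is the fixed reference concentration at which that species is counted, in place of a fixed reference pressure. With that reference, the harmonic treatment has a 44.9 kcal/mol barrier above the reactant at its lowest located minimum, in free energy (harmonic, 1 M) at ωB97M-V/def2-TZVP//B3LYP-D3(BJ)/def2-SVP in the gas phase. The low-mode treatment has a 44.7 kcal/mol barrier above the reactant at its lowest located minimum, in free energy (low modes after Grimme, 1 M) at ωB97M-V/def2-TZVP//B3LYP-D3(BJ)/def2-SVP in the gas phase.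

The step ends with a reaction energy that comes to 19.7 kcal/mol between the minima at the two ends of the path, in electronic energy at ωB97M-V/def2-TZVP//B3LYP-D3(BJ)/def2-SVP in the gas phase. The geometry calculation has a reaction energy that comes to 18.6 kcal/mol between the minima at the two ends of the path, in electronic energy at B3LYP-D3(BJ)/def2-SVP in the gas phase. Separation of the products yields a reaction energy that comes to 22.5 kcal/mol between the separate, relaxed molecules of the two sides, in electronic energy at ωB97M-V/def2-TZVP//B3LYP-D3(BJ)/def2-SVP in the gas phase. The blind forecast of 14.0 kcal/mol for the reaction energy in electronic energy between the separate, relaxed molecules of the two sides at ωB97M-V/def2-TZVP//B3LYP-D3(BJ)/def2-SVP in the gas phase turned out 8.5 kcal/mol too low.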